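`Fc1ccccc1[C:1]([CH:9]=[C:5]=[O:3])=[O:10].C[C:2]#[CH:6]>>C[c:2]1[c:5](=[O:3])[cH:9][c:1](-c2ccccc2F)[o:10][cH:6]1`

`c1cc([C:1]([CH:9]=[C:5]=[O:3])=[O:10])ccn1.C[C:2]#[CH:6]>>C[c:2]1[c:5](=[O:3])[cH:9][c:1](-c2ccncc2)[o:10][cH:6]1`

The two reactions drawn here belong to one class: read from left to right, each is a [4+2] cycloaddition of an alpha-oxoketene with an alkyne to a 4H-pyran-4-one.

The single change is the aryl ring on C1: the 2-fluorophenyl member carries a benzene ring with fluorine on the ring carbon next to the point of attachment, and the 4-pyridyl member carries a pyridine ring joined through the carbon opposite the ring nitrogen. The rest of the drawing is shared. In each ketene partner, C1 is a ketone carbon double-bonded to O10, C9 is a carbon with one hydrogen joined to C1, and C5 is the ketene carbon, double-bonded to both C9 and O3. The other partner in both reactions is propyne, with a methyl group on C2 and a hydrogen on C6. Two bonds form: O10-C6 joins the ketone oxygen to the alkyne carbon bearing the hydrogen, and C5-C2 joins the ketene carbon to the alkyne carbon bearing the methyl group. No bond breaks outright. As drawn, O10-C1 drops to a single bond, C9-C5 drops to a single bond, C1-C9 rises to a double bond, and the triple bond C6-C2 drops to a double bond. The changed ring sits on C1, an atom that gains no new neighbour, and C1 is next to O10, which gains a bond. The fluorine and the ring nitrogen lie further off, out on that aryl ring. Each product is a six-membered ring with one ring oxygen and a carbonyl group opposite it. The methyl group stands beside the carbonyl, and the aryl ring stands beside the ring oxygen.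

For either member a barrier is the height above the separated molecules; at 1.0 kcal/mol or less a gap counts as too close to call; the geometries come from B3LYP-D3(BJ)/def2-SVP for both kinds of energy, the harmonic frequencies from the same level; the level and the medium stay the same throughout: B3LYP-D3(BJ)/def2-SVP, in the gas phase; to get the zero-point-corrected energy, the harmonic vibrations' zero-point energy is added to the electronic energy.

In electronic energy one finds a barrier of 17.2 kcal/mol for the 2-fluorophenyl member and of 16.0 kcal/mol for the 4-pyridyl member; the gap is 1.2 kcal/mol, and the lower barrier is the 4-pyridyl member's.

In the zero-point-corrected energy, the 2-fluorophenyl member has a barrier of 18.5 kcal/mol and the 4-pyridyl member one of 17.3 kcal/mol: the 4-pyridyl member has the lower barrier, by 1.2 kcal/mol.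

With the change of the kind of energy the 2-fluorophenyl member's barrier moves by +1.3 kcal/mol and the 4-pyridyl member's by +1.3 kcal/mol: taken as the 4-pyridyl member's barrier less the 2-fluorophenyl member's, the gap is -1.2 kcal/mol before the change and after, the same to the tenth.

With 299 pairs of 216 reactions of this class counted, barriers move by 1.0 kcal/mol in the median, gaps by 0.1 kcal/mol, each taken without its sign; in eight of ten pairs the gap moves by 0.2 kcal/mol at most; counted over the 196 pairs whose gap is called in electronic energy: the same order in the zero-point-corrected energy in 194, the other order in none, too close to call in 2; this pair is one of those counted.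

If a further pair of this class is in question, what the gap is in electronic energy serves as the estimate in the zero-point-corrected energy, and eight of ten stay within 0.2 kcal/mol of that; against a gap's 0.1 kcal/mol, a barrier's own median move is 1.0 kcal/mol: twice as much or more; what is counted is what the change of the kind of energy does to a pair's gap, not the error of the harmonic treatment.

Here the gap moves by 0.0 kcal/mol, which is within the allowance of 0.2 kcal/mol; and the order stands: the lower barrier is the 4-pyridyl member's in electronic energy and in the zero-point-corrected energy.

How often such an estimate holds was counted on some computed cases of the class; for further cases it may hold less often.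

Outside that comparison, on the same geometries, the more reliable ωB97M-V/def2-TZVP gives electronic barriers of 25.3 kcal/mol for the 2-fluorophenyl member and 24.2 kcal/mol for the 4-pyridyl member.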